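Look at the four-membered ring with me, and begin where the forecaster began. The forecaster thought of this step as a ring of four atoms falling apart into a carbonyl compound and an alkene. The forecaster reasoned that nothing is handed over and that no new connection is made.

Here is the reactant, `C[C@@H:5]1[O:2][CH2:8][CH2:9]1`. What can you read off the drawing yourself? The ring holds O2, C5, C9 and C8, and C5 carries a methyl group. C5-C9 breaks and C8-O2 breaks. C5-O2 rises to a double bond, and C9-C8 rises to a double bond. The products are `C[CH:5]=[O:2]` and `[CH2:8]=[CH2:9]`.

How did the forecaster go on from there? The forecaster argued that an even cleavage of two ring bonds would be disfavoured by the orbitals. It reasoned that the saddle point should therefore be uneven and should carry radical character. The forecaster held that the methyl group would decide which bond stretches further. It thought that stretching the carbon-carbon bond would put the radical character on the methyl-bearing carbon and on a primary carbon. To the forecaster, stretching the carbon-oxygen bond would put that character on oxygen, which it judged the poorer choice. The forecaster expected the carbon-carbon bond to be very long at the saddle point, and it expected the carbon-oxygen bond to be only partly lengthened.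

And the height of the barrier? The forecaster reasoned that breaking two single bonds would be paid back only in part by the new double bonds and by the opening of the small ring. It expected the methyl group to help somewhat. As for the look of the saddle point, the forecaster pictured one bond all but gone and the other partly stretched, so it guessed a transition state of central character.

Now the calculation, geometry before anything else. In the ring you find C5-C9 measuring 1.54 Å in the reactant as the data set optimised it and C8-O2 measuring 1.43 Å. The calculation gives 1.95 Å for C5-C9 and 2.02 Å for C8-O2 at the transition state.

How much bonding remains in those two? One convention before we answer: the charges are IAO charges and the bond orders are of Wiberg's kind, in the IAO basis, at B3LYP-D3(BJ)/def2-SVP on the data set's geometries. The calculation gives a bond order of 0.42 for C5-C9 at the transition state and a bond order of 0.31 for C8-O2. On how far each has come: C5-C9 stands at 57% of its change in bond order, and C8-O2 stands at 67% of its change in bond order. The two bonds that tighten show a bond order of 1.27 for C5-O2 and a bond order of 1.30 for C9-C8. What about the charges at the saddle point? The calculation puts a charge of -0.59 e on O2 and a charge of 0.28 e on C5.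

Next you need energies, and a convention for them: unless something else is named, an energy here is an electronic energy at ωB97X-D3/def2-TZVP in the gas phase, and a barrier is counted from the reactant as the data set optimised it. The energies at ωB97X-D3/def2-TZVP are those of the data set of Grambow, Pattanaik and Green; the set checked that the motion of the imaginary mode fits the bonds that change and reports no path followed down from the saddle point; bond orders, charges and any energy named at B3LYP-D3(BJ)/def2-SVP are ours, on the data set's geometries. For the ring opening the calculation gives a barrier of 67.7 kcal/mol in electronic energy at ωB97X-D3/def2-TZVP in the gas phase (above the reactant as the data set optimised it). Between the two sides it gives a reaction energy of 6.8 kcal/mol in electronic energy at ωB97X-D3/def2-TZVP in the gas phase (between the two sides as the data set optimised them). For the way back it gives a reverse barrier of 60.9 kcal/mol in electronic energy at ωB97X-D3/def2-TZVP in the gas phase (above the products as the data set optimised them together, as one complex).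

Now take the guesses one by one. On the carbon-carbon distance: the blind forecast of 2.30 Å for C5-C9 at the transition state came out 0.35 Å too long. On the carbon-oxygen distance: the forecast of 1.95 Å for C8-O2 came out 0.07 Å too short, which counts as a hit. On the height: the blind forecast of 62.0 kcal/mol for the barrier in electronic energy at ωB97X-D3/def2-TZVP in the gas phase (above the reactant as the data set optimised it) came out 5.7 kcal/mol too low. On the character of the saddle point: the blind forecast that the transition state would be central does not hold: the saddle point is late.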